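Student: How high is the barrier of this step, and which number should I quote for it?

Tutor: Start with the drawing: `C[C:5]1=[CH:7]CC[CH:3]=[CH:2]1.CNC(=O)[CH:6]=[CH2:9]>>CNC(=O)[C@@H:6]1[C@H:3]2CC[C@H:7]([C:5](C)=[CH:2]2)[CH2:9]1`. The molecule with the methyl group has six ring atoms. On that ring, C5 carries the methyl group and is double-bonded to C7, while C2 stands beside C5 and is double-bonded to C3. Two methylene groups link C3 and C7. In the other molecule, C6 carries the methylcarbamoyl group and is double-bonded to C9, a methylene end. C7-C9 forms and C3-C6 forms. C5-C2 rises to a double bond, while C7-C5, C2-C3 and C9-C6 drop to single bonds. As drawn, from left to right, this step is a Diels-Alder reaction.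

The forecaster reasoned that the amide group would pull only weakly on the alkene because the nitrogen lone pair would blunt the carbonyl. It thought that the methyl group should help slightly. From these structures it expected a barrier above that of a partner with a stronger pull. The forecaster also reasoned that trading pi bonds for new single bonds should release energy. It expected the bicyclic frame of the adduct to temper that gain.

Now for the numbers. What follows is electronic energy at ωB97M-V/def2-TZVP on geometries from B3LYP-D3(BJ)/def2-SVP in the gas phase, with each barrier counted from the separated molecules, wherever nothing else is named. The saddle point stands at a barrier that comes to 17.2 kcal/mol in electronic energy above the separated molecules at ωB97M-V/def2-TZVP//B3LYP-D3(BJ)/def2-SVP in the gas phase. The blind forecast of 22.0 kcal/mol for the barrier in electronic energy above the separated molecules at ωB97M-V/def2-TZVP//B3LYP-D3(BJ)/def2-SVP in the gas phase turned out 4.8 kcal/mol too high.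

That is one saddle point quoted in one kind of energy, and the other kinds can be taken in turn. Zero-point energy comes in next, with a barrier that comes to 19.0 kcal/mol in electronic energy with zero-point energy above the separated molecules at ωB97M-V/def2-TZVP//B3LYP-D3(BJ)/def2-SVP in the gas phase. Enthalpy gives a barrier that comes to 18.3 kcal/mol in enthalpy above the separated molecules at ωB97M-V/def2-TZVP//B3LYP-D3(BJ)/def2-SVP in the gas phase. The step to free energy brings a barrier that comes to 32.3 kcal/mol in free energy (harmonic, 1 atm) above the separated molecules at ωB97M-V/def2-TZVP//B3LYP-D3(BJ)/def2-SVP in the gas phase. The treatment of low modes after Grimme gives each vibration an entropy between that of a harmonic oscillator and that of a free rotor, closer to the rotor the softer the vibration, while zero-point energy and enthalpy stay harmonic. With that treatment the calculation has a barrier that comes to 32.8 kcal/mol in free energy (low modes after Grimme, 1 atm) above the separated molecules at ωB97M-V/def2-TZVP//B3LYP-D3(BJ)/def2-SVP in the gas phase. The standard state is the remaining choice, and it appears as a barrier that comes to 30.4 kcal/mol in free energy (harmonic, 1 M) above the separated molecules at ωB97M-V/def2-TZVP//B3LYP-D3(BJ)/def2-SVP in the gas phase and as a barrier that comes to 30.9 kcal/mol in free energy (low modes after Grimme, 1 M) above the separated molecules at ωB97M-V/def2-TZVP//B3LYP-D3(BJ)/def2-SVP in the gas phase.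

So far every count began at the separated molecules. The two partners also form a complex, and from that minimum the calculation has a barrier that comes to 22.6 kcal/mol in electronic energy above the complex of the two partners at ωB97M-V/def2-TZVP//B3LYP-D3(BJ)/def2-SVP in the gas phase. The same start yields a barrier that comes to 26.6 kcal/mol in free energy (harmonic, 1 atm) above the complex of the two partners at ωB97M-V/def2-TZVP//B3LYP-D3(BJ)/def2-SVP in the gas phase. Counted from the complex of the two partners the barrier in electronic energy at B3LYP-D3(BJ)/def2-SVP in the gas phase is 7.6 kcal/mol higher than counted from the separated molecules. One caution: in a basis of this size each partner borrows the other's basis functions once the two are close, which lowers the complex and the transition state by a few kcal/mol against the separated molecules (basis-set superposition).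

Now to where the step leads. The path ends with a reaction energy of -33.7 kcal/mol in electronic energy between the minima at the two ends of the path at ωB97M-V/def2-TZVP//B3LYP-D3(BJ)/def2-SVP in the gas phase. The same two ends show a reaction energy of -30.4 kcal/mol in electronic energy between the minima at the two ends of the path at B3LYP-D3(BJ)/def2-SVP in the gas phase. The two sides as separate molecules have a reaction energy of -39.3 kcal/mol in electronic energy between the separate, relaxed molecules of the two sides at ωB97M-V/def2-TZVP//B3LYP-D3(BJ)/def2-SVP in the gas phase. The blind forecast of -31.0 kcal/mol for the reaction energy in electronic energy between the separate, relaxed molecules of the two sides at ωB97M-V/def2-TZVP//B3LYP-D3(BJ)/def2-SVP in the gas phase turned out 8.3 kcal/mol too high.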